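`C/[CH:9]=[CH:1]/[CH-:8][N+:3](c1ccc(C#N)cc1)=[CH2:4]>>C[C@H:9]1[CH2:4][N:3](c2ccc(C#N)cc2)[CH:8]=[CH:1]1`

`COc1ccccc1[N+:3](=[CH2:4])[CH-:8]/[CH:1]=[CH:9]/C>>COc1ccccc1[N:3]1[CH2:4][C@@H:9](C)[CH:1]=[CH:8]1`

Each of the two reactions drawn here, read from left to right, is a 1,5-electrocyclisation of a C-vinyl azomethine ylide.

What stays the same in the 4-cyanophenyl member and the 2-methoxyphenyl member is the reacting chain of five atoms. The methylene carbon C4 is double-bonded to N3, which carries the positive charge as drawn. N3 is joined to C8, which carries the negative charge, and C8 is joined to C1. C1 is double-bonded to C9, and C9 bears a methyl group. The two ends of this chain meet: C4-C9 forms and closes the ring. In the same step, C8-C1 rises to a double bond, N3-C4 drops to a single bond and C1-C9 drops to a single bond. No pair of bonded atoms comes apart. Each product is a neutral five-membered ring of N3, C4, C9, C1 and C8, with the methyl group on C9.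

The one group that is changed is the aryl ring on N3. N3 forms no new bond; it stands next to C4, one end of the new bond, and next to C8. In the 4-cyanophenyl member, the cyano group stands on the ring carbon opposite the one joined to N3. In the 2-methoxyphenyl member, the methoxy group stands on the ring carbon beside that one.

The numbers compared are electronic energies at B3LYP-D3(BJ)/def2-SVP; either member's barrier starts from the reactant at its lowest located minimum; no lower barrier is named where the two lie within 1.0 kcal/mol; the geometries come from the gas phase for both media.

In the gas phase the calculation gives 8.4 kcal/mol for the 4-cyanophenyl member and 9.4 kcal/mol for the 2-methoxyphenyl member; with 1.0 kcal/mol between the two, the barriers are too close to call.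

In a conductor-like polarizable continuum model of acetonitrile, the 4-cyanophenyl member has a barrier of 8.1 kcal/mol and the 2-methoxyphenyl member one of 9.9 kcal/mol: the 4-cyanophenyl member has the lower barrier, by 1.8 kcal/mol.

From the gas phase to the conductor-like model of acetonitrile the 4-cyanophenyl member's barrier moves by -0.3 kcal/mol and the 2-methoxyphenyl member's by +0.5 kcal/mol: the gap (the 2-methoxyphenyl member's barrier less the 4-cyanophenyl member's) goes from +1.0 kcal/mol to +1.8 kcal/mol and so moves by 0.8 kcal/mol.

Across 154 counted pairs of 112 reactions in this class, the sizes of the moves have these medians: 0.3 kcal/mol for a barrier, 0.3 kcal/mol for a gap; for eight of ten gaps the move is 0.8 kcal/mol or less; where the gap is called in the gas phase, in 79 pairs, the order holds in the conductor-like model of acetonitrile in 61, turns in none and is too close to call in 18; the class's count takes in this pair too.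

As for a further pair of this class, carry the gap over from the gas phase to the conductor-like model of acetonitrile unchanged and allow 0.8 kcal/mol, which covers eight cases of ten; a barrier by itself moves by 0.3 kcal/mol in the median, no further than a gap (0.3 kcal/mol); how true the continuum model is lies outside these numbers.

Here the gap moves by 0.8 kcal/mol, which is within the allowance of 0.8 kcal/mol; too close to call in the gas phase, the pair's order is called in the conductor-like model of acetonitrile: the 4-cyanophenyl member has the lower barrier.

How often such an estimate holds was counted on some computed cases of the class; for further cases it may hold less often.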